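`[CH2:6]=[N+:1]=[N-:9].O=[N+]([O-])c1cccc([C:5]#[CH:3])c1>>O=[N+]([O-])c1cccc([C:5]2=[CH:3][N:9]=[N:1][CH2:6]2)c1`

`[CH2:6]=[N+:1]=[N-:9].Fc1c(F)c(F)c([C:5]#[CH:3])c(F)c1F>>Fc1c(F)c(F)c([C:5]2=[CH:3][N:9]=[N:1][CH2:6]2)c(F)c1F`

Taken from left to right as drawn, the one reaction is a 1,3-dipolar cycloaddition of a diazo compound to an alkyne and so is the other.

One group is changed between the two drawings: the benzene ring on C5 carries a nitro group in the 3-nitrophenyl member and five fluorine atoms in the pentafluorophenyl member. On the left-hand side of each reaction stand two molecules. One is the diazo compound, a chain of C6, N1 and N9 with its methylene end at C6 and formal charges on N1 and N9. The other is the alkyne, whose triple bond joins C5 to C3, with a hydrogen on C3 and the changed group on C5. On the right-hand side stands one molecule, with a ring of five atoms: C5, C3, N9, N1 and C6. Two bonds form: C6-C5 and N9-C3. C6-N1, a double bond on the left, drops to a single bond, and C5-C3, a triple bond on the left, drops to a double bond. The formal charges on N1 and N9 are gone on the right.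

In each member the changed group sits directly on C5, an atom whose bonds change, on both sides of the arrow. The nitro group of the 3-nitrophenyl member stands on the ring carbon two places round from the carbon bonded to C5. In the pentafluorophenyl member a fluorine sits on each of the other five ring carbons, and two of these carbons are next to the one bonded to C5.

Reactants and products keep the structures optimised at B3LYP-D3(BJ)/def2-SVP, where their harmonic frequencies are computed as well; neither the level nor the medium changes: each number is a reaction energy at B3LYP-D3(BJ)/def2-SVP in the gas phase; which member has the lower, that is the more negative, reaction energy is said only for differences above 1.0 kcal/mol; right-hand side less left-hand side, taken between the separate, relaxed molecules of the two sides: that is either member's reaction energy; the conditions behind a free energy are an ideal gas at 1 atm for each molecule, and 298.15 K; where two molecules become one, the free motion of two is traded for vibration in one, and the entropy so lost puts the reaction energy in free energy above the electronic one.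

Taken in electronic energy, the reaction energy is -55.0 kcal/mol in the 3-nitrophenyl member's case and -56.8 kcal/mol in the pentafluorophenyl member's; the two differ by 1.8 kcal/mol, with the pentafluorophenyl member the lower.

In free energy, -37.6 kcal/mol is computed as the reaction energy of the 3-nitrophenyl member, -39.4 kcal/mol as that of the pentafluorophenyl member; the difference comes to 1.8 kcal/mol, and the lower value belongs to the pentafluorophenyl member.

The difference, the pentafluorophenyl member's reaction energy less the 3-nitrophenyl member's, is what a formal exchange would cost or give: the pentafluorophenyl member's reaction forwards together with the 3-nitrophenyl member's backwards.

Between electronic energy and free energy the shifts in reaction energy are +17.4 kcal/mol for the 3-nitrophenyl member, +17.4 kcal/mol for the pentafluorophenyl member; the difference is -1.8 kcal/mol both times: unchanged to the tenth.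

Within the class (329 counted pairs from 315 reactions), this change of the kind of energy shifts a reaction energy by 17.5 kcal/mol and the difference within a pair by 0.5 kcal/mol, median sizes; in eight pairs out of ten the difference changes by at most 1.3 kcal/mol; of 261 pairs with a lower member in electronic energy, that member is still the lower in free energy in 231, the other one in none, and the call is too close in 30; this pair is part of that count.

In the case of one more pair from this class, the difference in electronic energy serves as the estimate in free energy, to within 1.3 kcal/mol eight times out of ten; the ranking is kept in 231 of 261 ranked pairs; single reaction energies are shifted at least twice as much, 17.5 kcal/mol against 0.5 kcal/mol in the median; the counts compare one setting with the other and give no verdict on the harmonic treatment.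

The rule holds exactly here: the difference is the same to the tenth at both settings; the pentafluorophenyl member stays the lower member, in electronic energy and in free energy.

How often such an estimate holds was counted on some computed cases of the class; for further cases it may hold less often.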